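`[CH3:3][OH:5].CC(C)[CH:4]=[O:6]`

Reading the drawing: C3 carries three hydrogens and the hydroxyl group of methanol, `[CH3:3][OH:5]`, and C4 is the aldehyde carbon of isobutyraldehyde, `CC(C)[CH:4]=[O:6]`, with one hydrogen, a double bond to O6 and an isopropyl group right next to it. The whole step as drawn: `[CH3:3][OH:5].CC(C)[CH:4]=[O:6]>>[CH2:3]=[O:5].CC(C)[CH2:4][OH:6]`. As drawn, from left to right, this step is an uncatalysed transfer of two hydrogens from an alcohol to a carbonyl group. Note to self, keep the two hydrogens apart. H3-C3 breaks and H3-C4 forms; O5-H5 breaks and H5-O6 forms. C3-O5 rises to a double bond, and C4-O6 drops to a single bond. Out come formaldehyde, `[CH2:3]=[O:5]`, where C3 bears two hydrogens and O5 none, and isobutanol, `CC(C)[CH2:4][OH:6]`, where C4 bears two hydrogens beside the isopropyl group and O6 bears the former H5. The two barriers told here count from the separated molecules; in this class two molecules meet at the saddle point; all at B3LYP-D3(BJ)/def2-SVP in the gas phase, the geometries and harmonic frequencies too. At absolute zero the vibrations still hold energy, the zero-point energy; its change up to the saddle point corrects the electronic barrier. The electronic barrier of this step, 22.3 kcal/mol, becomes 20.1 kcal/mol with zero-point energy: the correction amounts to -2.2 kcal/mol. Four in five of 131 counted steps of the class show a correction from -2.9 kcal/mol to -2.0 kcal/mol, median -2.4 kcal/mol; this step's correction lies inside that range. With 2.4 kcal/mol taken off, the electronic barrier met the barrier with zero-point energy within 0.5 kcal/mol in at least four of five counted steps; the same serves for a further step of the class. For this step the median correction gives 19.9 kcal/mol, the computed barrier 20.1 kcal/mol: a gap of 0.2 kcal/mol, inside the margin.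

How often such an estimate holds was counted on some computed cases of the class; for further cases it may hold less often.

B3LYP-D3(BJ)/def2-SVP puts this step's electronic barrier too low: on the same geometries ωB97M-V/def2-TZVP gives 30.5 kcal/mol.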